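`C[N+:8](C)([CH2:6][CH3:5])[CH-:7]C#N`

Start at the nitrogen, since everything in this molecule hangs on it. N8 carries a formal plus charge and four carbon groups: two methyl groups, an ethyl group bound through C6, and C7. C7 carries a formal minus charge, one hydrogen and a cyano group. C5 is the methyl end of the ethyl group, and H5 is one of its hydrogens. Walk from C7 through N8 and C6 to C5 and on to H5, and that makes a chain of five atoms. Drawn out, the step is `C[N+:8](C)([CH2:6][CH3:5])[CH-:7]C#N>>[CH2:5]=[CH2:6].C[N:8](C)[CH2:7]C#N`.

The step drawn here, read from left to right, is an alpha',beta elimination of a free ammonium ylide over five centres, the ylide carbon taking the beta hydrogen, giving an alkene and a tertiary amine.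

On the drawing, H5-C7 forms, while H5-C5 and C6-N8 break. C5-C6 rises to a double bond. On the right side, C5 and C6 stand apart as the alkene. N8 keeps C7 and the two methyl groups, C7 keeps the cyano group and has gained H5, and both formal charges are gone.

Energies are given in electronic energy at B3LYP-D3(BJ)/def2-SVP in the gas phase, unless something else is named, and a barrier is counted from the minimum at the reactant end of the path. By bond order is meant the Wiberg bond order in the IAO basis, by charge the IAO charge.

Look now at the two bonds to H5 and at C6-N8. 25% into the stretch of the path in which the bonds change, the electronic energy at B3LYP-D3(BJ)/def2-SVP in the gas phase stands at 12.5 kcal/mol above the minimum at the reactant end of the path; H5-C7 is 2.04 Å long (bond order 0.08), H5-C5 is 1.13 Å long (0.86), C6-N8 is 1.88 Å long (0.62).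

Where does the transition state lie? The transition state comes at 53% of the stretch of the path in which the bonds change. The path runs in one stage.

How far have the bonds come at that point? Judged by how far the bond changes have come at the transition state, 42% on average (under 40% early, over 60% late), the transition state is central; the per cent of the stretch says where it lies on the way, which is another measure.

How high is the barrier? The calculation gives a barrier of 15.5 kcal/mol in electronic energy above the minimum at the reactant end of the path at B3LYP-D3(BJ)/def2-SVP in the gas phase. Beside it stands a barrier of 26.0 kcal/mol in electronic energy above the minimum at the reactant end of the path at ωB97M-V/def2-TZVP//B3LYP-D3(BJ)/def2-SVP in the gas phase.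

Do the two bonds to H5 change together or one after the other? Along the path H5-C5 and H5-C7 change together.

Where does C6-N8 stand against them? C6-N8 is further along than H5-C7 at the transition state, and at the transition state, C6-N8 is further along than H5-C5.

Now go back to H5, sitting between C5 and C7, and to N8 with its bond to C6. 76% into the stretch of the path in which the bonds change, the electronic energy at B3LYP-D3(BJ)/def2-SVP in the gas phase stands at 0.2 kcal/mol below the minimum at the reactant end of the path; H5-C7 is 1.12 Å long (bond order 0.81), H5-C5 is 1.85 Å long (0.09), C6-N8 is 2.33 Å long (0.12).

At 76% of that stretch the path is not yet at its end: the energy there lies 17.8 kcal/mol above the minimum at the product end of the path. The step as a whole has a reaction energy in electronic energy between the minima at the two ends of the path at B3LYP-D3(BJ)/def2-SVP in the gas phase that comes to -18.0 kcal/mol.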